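`C[C:5](=O)[O:3]/[CH:2]=[CH:1]\[CH:4]=[N:8]\C(F)F>>C[C:5](=O)[N:8](C(F)F)/[CH:4]=[CH:1]\[CH:2]=[O:3]`

`C[C:5](=O)[O:3]/[CH:2]=[CH:1]\[CH:4]=[N:8]\c1cccc(Cl)c1>>C[C:5](=O)[N:8](c1cccc(Cl)c1)/[CH:4]=[CH:1]\[CH:2]=[O:3]`

One class holds both reactions shown: taken from left to right as drawn, either one is a 1,5-shift of an acyl group from oxygen to nitrogen.

The single change between the two structures is the group on N8: the difluoromethyl member carries a difluoromethyl group there, the 3-chlorophenyl member a 3-chlorophenyl group. On the left-hand side of each reaction, an acetyl group is attached through its carbonyl carbon C5 to O3. O3 is bonded to C2, C2 is doubly bonded to C1, C1 is bonded to C4, and C4 is doubly bonded to N8. On the right-hand side, the acetyl group stands on N8, and O3 is the oxygen of an aldehyde at C2. In both members, N8-C5 is the new bond of the right-hand side, and O3-C5 is lost. Along the chain, C2-O3 rises to a double bond and C4-C1 rises to a double bond, while N8-C4 drops to a single bond and C1-C2 drops to a single bond. The varied group stands directly on N8, an atom whose bonds change, on each side of the reaction. On the left-hand side, N8 bears this group and C4; on the right-hand side, it bears this group, C4 and C5. In the difluoromethyl member, the atom bonded to N8 is a carbon bearing two fluorine atoms and one hydrogen. In the 3-chlorophenyl member, it is a carbon of a six-membered ring, with chlorine in the meta position to it.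

Lower means further towards the negative; at 1.0 kcal/mol or less apart, two reaction energies are too close to call; neither kind of energy has structures of its own: structures and harmonic frequencies are those of B3LYP-D3(BJ)/def2-SVP; the reaction energies compared come from the single level B3LYP-D3(BJ)/def2-SVP, for the gas phase; right-hand side less left-hand side, taken between the reactant and the product, each at its lowest located minimum: that is either member's reaction energy; a molecule's zero-point-corrected energy takes in, beside the electronic energy, the energy that its harmonic vibrations keep at absolute zero. The reaction energies in electronic energy are -5.9 kcal/mol (the difluoromethyl member) and -1.5 kcal/mol (the 3-chlorophenyl member): the difluoromethyl member is lower in reaction energy by 4.4 kcal/mol. The difluoromethyl member's reaction energy in the zero-point-corrected energy amounts to -5.2 kcal/mol, the 3-chlorophenyl member's to -1.1 kcal/mol, so that the difluoromethyl member lies 4.1 kcal/mol lower. The 3-chlorophenyl member's reaction energy less the difluoromethyl member's equals the energy of an exchange on paper, in which the 3-chlorophenyl member's reaction runs forwards and the difluoromethyl member's backwards. From electronic energy to the zero-point-corrected energy, +0.7 kcal/mol is the shift of the difluoromethyl member's reaction energy and +0.4 kcal/mol that of the 3-chlorophenyl member's; the difference reads +4.4 kcal/mol in electronic energy and +4.1 kcal/mol in the zero-point-corrected energy and so changes by 0.3 kcal/mol. For 169 counted pairs from 148 reactions of the class, by size, reaction energies shift by 0.8 kcal/mol in the median and differences change by 0.2 kcal/mol; eight in ten differences change by no more than 0.4 kcal/mol; ranking is possible in electronic energy for 108 pairs: in the zero-point-corrected energy the ranking comes out the same in 103, opposite in none, too close to call in 5; the pairs counted for the class include this pair. For a pair of the class that was not counted, the difference in electronic energy is kept as the estimate in the zero-point-corrected energy, with 0.4 kcal/mol either way covering eight cases out of ten; the ranking is kept in 103 of 108 ranked pairs; a difference changes by 0.2 kcal/mol in the median, a reaction energy on its own shifts by 0.8 kcal/mol: at least twice as much; agreement between the two settings is counted; the accuracy of the harmonic treatment is a separate matter. This pair's own difference changes by 0.3 kcal/mol between the two settings, within the rule's 0.4 kcal/mol; the difluoromethyl member stays the lower member, in electronic energy and in the zero-point-corrected energy.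

How often such an estimate holds was counted on some computed cases of the class; for further cases it may hold less often.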